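How much does the barrier of `C/[CH:3]=[C:1](/C)[C:6]1=N[C:2]1(C)C>>C[CH:3]1[C:1](C)=[C:6]=N[C:2]1(C)C` differ from one level of theory to the next?

Begin with the ring of four atoms at the saddle point: C2, C3, C1 and C6. These are the atoms in which the bonds change. The reactant as drawn has a three-membered ring of C2, C6 and nitrogen, with a double bond from C6 to nitrogen and two methyl groups on C2. C6 also carries a carbon chain in which C1 is double-bonded to C3, and C1 and C3 each bear a methyl group. In this step C2-C3 forms and C2-C6 breaks. C6-C1 rises to a double bond, and C1-C3 drops to a single bond. The product as drawn has a five-membered ring of C2, C3, C1, C6 and nitrogen, and C6 now has double bonds to both C1 and nitrogen.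

The saddle point and the minima on both sides were optimised at B3LYP-D3(BJ)/def2-SVP, and each other level here is a single point on those structures. What is open can be put as questions. How high is the barrier at the level of the optimisation, and what reaction energy goes with it? What do the single points give, and how far does each one shift the barrier?

Now the energies: what follows is electronic energy at B3LYP-D3(BJ)/def2-SVP in the gas phase wherever nothing else is named, with each barrier counted from the minimum at the reactant end of the path. The calculation gives this step a barrier in electronic energy above the minimum at the reactant end of the path at B3LYP-D3(BJ)/def2-SVP in the gas phase that comes to 69.3 kcal/mol. With that barrier comes a reaction energy of 39.3 kcal/mol in electronic energy between the minima at the two ends of the path at B3LYP-D3(BJ)/def2-SVP in the gas phase.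

Take the first set of single points next. The single points assign the step a barrier in electronic energy above the minimum at the reactant end of the path at M06-2X/def2-TZVP//B3LYP-D3(BJ)/def2-SVP in the gas phase that comes to 69.1 kcal/mol. Beside it stands a reaction energy of 43.1 kcal/mol in electronic energy between the minima at the two ends of the path at M06-2X/def2-TZVP//B3LYP-D3(BJ)/def2-SVP in the gas phase. What of the shift? Set against B3LYP-D3(BJ)/def2-SVP, M06-2X/def2-TZVP//B3LYP-D3(BJ)/def2-SVP moves the barrier, counted from the minimum at the reactant end of the path, by 0.3 kcal/mol, which counts as about the same, both in electronic energy in the gas phase.

A second set of single points stands on the same structures. Here the step has a barrier in electronic energy above the minimum at the reactant end of the path at ωB97M-V/def2-TZVP//B3LYP-D3(BJ)/def2-SVP in the gas phase that comes to 70.6 kcal/mol. Its companion is a reaction energy of 39.3 kcal/mol in electronic energy between the minima at the two ends of the path at ωB97M-V/def2-TZVP//B3LYP-D3(BJ)/def2-SVP in the gas phase. And the shift for this last set of single points? Set against B3LYP-D3(BJ)/def2-SVP, ωB97M-V/def2-TZVP//B3LYP-D3(BJ)/def2-SVP raises the barrier, counted from the minimum at the reactant end of the path, by 1.3 kcal/mol, both in electronic energy in the gas phase.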